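`N#C/[CH:2]=[CH:3]/[CH:5]=[CH2:1].CC(C)[CH:9]=[O:6]>>CC(C)[C@H:9]1[C@@H:2](C#N)[CH:3]=[CH:5][CH2:1][O:6]1`

`N#C/[CH:2]=[CH:3]/[CH:5]=[CH2:1].C1CC1[CH:9]=[O:6]>>N#C[C@@H:2]1[CH:3]=[CH:5][CH2:1][O:6][C@@H:9]1C1CC1`

The pair shown is made of two reactions of a single class: from left to right as drawn, a hetero-Diels-Alder reaction of a diene with a heterodienophile each time.

Same in the isopropyl member and the cyclopropyl member: the diene, a four-carbon chain C1, C5, C3, C2 with the cyano group on C2, and the aldehyde unit of carbon C9 and oxygen O6. Left of each arrow, two separate molecules: this diene and an aldehyde. Right of each arrow, one molecule, built around a six-membered ring that runs O6, C1, C5, C3, C2, C9. Note for later, this holds for both members: C2-C9 forms and C1-O6 forms, and these two new bonds close the ring. Every pair of atoms bonded on the left is still bonded on the right, so nothing is gone outright; what is gone is three double bonds. C2-C3 drops to a single bond, C5-C1 drops to a single bond, and C9-O6 drops to a single bond. C3-C5 rises to a double bond. One group is swapped: the isopropyl member has an isopropyl group on C9, the cyclopropyl member a cyclopropyl group on C9. On both sides of the arrow that group sits directly on C9, an atom whose bonds change; on the right, C2 and O6 are the ring neighbours of C9.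

Structures are not part of the comparison: reactants and products are the gas-phase ones in both media; both reaction energies are defined alike: the difference between the separate, relaxed molecules of the two sides, with the left-hand side subtracted; the reaction energies compared are electronic ones, from the single level B3LYP-D3(BJ)/def2-SVP; a difference of 1.0 kcal/mol or less is too close to call; above that, the lower reaction energy is the more negative or less positive one.

In the gas phase the reaction energy of the isopropyl member is -21.4 kcal/mol and that of the cyclopropyl member -17.9 kcal/mol; the isopropyl member's reaction energy is the lower of the two, by 3.5 kcal/mol.

Taken in a conductor-like polarizable continuum model of acetonitrile, the reaction energy is -19.0 kcal/mol in the isopropyl member's case and -16.1 kcal/mol in the cyclopropyl member's: a difference of 2.9 kcal/mol, and the isopropyl member lies lower.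

On paper, the cyclopropyl member's reaction forwards and the isopropyl member's backwards add up to an exchange, whose energy is the cyclopropyl member's reaction energy less the isopropyl member's.

Between the gas phase and the conductor-like model of acetonitrile the shifts in reaction energy are +2.4 kcal/mol for the isopropyl member, +1.8 kcal/mol for the cyclopropyl member; the difference was +3.5 kcal/mol and becomes +2.9 kcal/mol: a change of 0.6 kcal/mol.

The count for this class covers 479 pairs built from 470 reactions: one reaction energy shifts by 2.1 kcal/mol and a pair's difference by 0.6 kcal/mol (median sizes); in eight pairs out of ten the difference changes by 1.3 kcal/mol at most; 337 pairs can be ranked in the gas phase, and in the conductor-like model of acetonitrile the ranking is unchanged in 318, reversed in 1 and lost, as too close, in 18; this pair is part of that count.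

If the pair is a new one of this class, the difference in the conductor-like model of acetonitrile can be put equal to the one in the gas phase, a rule that is off by 1.3 kcal/mol or less eight times out of ten; the lower member stays the lower in 318 of 337 pairs that can be ranked; the 0.6 kcal/mol of a difference compares with 2.1 kcal/mol for a reaction energy on its own: at least double; the counts compare one setting with the other and give no verdict on the continuum model.

For this pair the rule is off by 0.6 kcal/mol, a miss within the 1.3 kcal/mol that covers eight pairs in ten; the ranking is the same both times: the isopropyl member lies lower in the gas phase and in the conductor-like model of acetonitrile.

How often such an estimate holds was counted on some computed cases of the class; for further cases it may hold less often.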